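Six atoms make up the ring in which the bonds change at the saddle point of this step, and a chemist can pick them out of the drawn reaction, `Clc1ccccc1[C@@H:7]([CH:4]=[CH2:9])[O:6][C:3]#[N:8]>>Clc1ccccc1/[CH:7]=[CH:4]/[CH2:9][N:8]=[C:3]=[O:6]`. Start on the left. C7 is the carbon that carries the ortho-chlorophenyl group, one hydrogen, the vinyl group and the oxygen O6. O6 in turn carries the cyano group, with C3 triply bonded to N8. The vinyl group is C4 double-bonded to C9, a methylene end. So the starting material is an allylic cyanate, and one unbroken chain runs N8, C3, O6, C7, C4, C9. The two atoms to watch are the ends of that chain, the nitrogen N8 and the methylene carbon C9.

Now look at the right side. N8 is bonded to C9, and the oxygen has left C7. So N8-C9 forms and O6-C7 breaks: one bond made, one bond lost. The other four bonds of the chain keep their atoms and change only their order. C3-O6 rises to a double bond and N8-C3 drops to a double bond, so the cyano group and its oxygen have become an isocyanate group, now held through nitrogen. C7-C4 rises to a double bond and C4-C9 drops to a single bond, so the alkene has moved one carbon along the chain. The chlorine stays on the aryl ring, and the aryl ring stays on C7. C7 is a stereocentre on the left and an alkene carbon on the right, with the alkene drawn trans. Everything that has to happen in this step happens inside that chain of atoms.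

Each number in a solvent rests on single points at the gas-phase geometries, in electronic energy at B3LYP-D3(BJ)/def2-SVP, and is set against the gas phase; the barrier is counted from the minimum at the reactant end of the path; up to 0.5 kcal/mol counts as about the same. The calculation gives this step a barrier of 10.4 kcal/mol in the gas phase. For acetonitrile, the conductor-like model lowers the barrier by 3.4 kcal/mol; SMD lowers it by 4.1 kcal/mol. For toluene, the conductor-like model lowers the barrier by 1.7 kcal/mol; SMD lowers it by 2.2 kcal/mol. In the conductor-like model the barrier comes out 1.7 kcal/mol lower in acetonitrile than in toluene. By charge is meant the IAO charge. The labelled atoms are, as drawn, N8 and C3 of the cyano group, the oxygen O6, C7 on the aryl ring, and C4 and C9 of the vinyl group; at them N8-C9 forms, O6-C7 breaks, C3-O6 and C7-C4 rise to double bonds, N8-C3 drops to a double bond and C4-C9 drops to a single bond. At the transition state the labelled atoms bear about as much charge, signs aside, as at the reactant end of the path. Take 100 steps computed alike whose labelled atoms bear about as much charge, signs aside, at the transition state: acetonitrile in the conductor-like model lowers the barrier in 51 of them, leaves it about the same in 33 and raises it in 16; this step is among the 51 with the lower barrier; in SMD acetonitrile lowers this step's barrier.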